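In `C[C:5]([CH3:6])=[C:1](C)[N-:9][N+:10]#[C:2]c1ccc(Br)cc1>>C[C:5](=[CH2:6])/[C:1](C)=[N:9]\[N:10]=[CH:2]\c1ccc(Br)cc1`, the bond H6-C2 has to be made and the bond H6-C6 has to be broken.

The step drawn here, read from left to right, is a [1,6] shift of hydrogen from a methyl group, cis to the dipole on the far carbon of the vinyl group, to the nitrile carbon of an N-vinyl nitrile imine, giving an azine.

This shift is one of two rival steps of this nitrile imine, and this calculation does not show it to beat the other, ring closure to a 4H-pyrazole.

The reactant is neutral overall and carries two formal charges, a negative one on N9 and a positive one on N10. N10 is joined to C2 by a triple bond, and C2, which bears no hydrogen, carries a para-bromophenyl group. N9 is joined by a single bond to C1, which also carries a methyl group and is double-bonded to C5. C5 bears two methyl groups: C6 is the carbon of one of them, and H6 is one of its three hydrogens. The chain from C6 to C2 runs through C5, C1, N9 and N10, six atoms counted with both ends.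

The product is an isomer of the reactant and has no formal charges. H6 passes from C6 to C2, which in the product carries this one hydrogen beside the para-bromophenyl group. N10-C2 is drawn as a double bond where the reactant has a triple one. C6 is a terminal methylene carbon with two hydrogens, and C6-C5 rises to a double bond. C5, which bears one methyl group in the product, is linked to C1 through C5-C1, which drops to a single bond. C1-N9 rises to a double bond. C1 and C2 are each double-bonded to a nitrogen, and a single bond links the two nitrogens.

Electronic energies in the gas phase are used throughout; one set of geometries, optimised at B3LYP-D3(BJ)/def2-SVP, serves both levels; reaction energies are differences between the reactant and the product, each at its lowest located minimum.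

The reaction energy of this step is -21.7 kcal/mol at B3LYP-D3(BJ)/def2-SVP, -30.1 kcal/mol at ωB97M-V/def2-TZVP: the reaction energy shifts by -8.4 kcal/mol.

For this class (99 counted steps), the same change of level shifts the reaction energy by -7.2 kcal/mol in the median, by -8.6 kcal/mol to -5.9 kcal/mol in eight of ten; this step is among those counted and lies inside that span.

As to a further step of the class, its reaction energy at B3LYP-D3(BJ)/def2-SVP less 7.2 kcal/mol stands for the one at ωB97M-V/def2-TZVP, with a margin of 1.4 kcal/mol, as far as that span reaches from the median; the margin tells how well the one level can stand in for the other in this class, not how accurate either is.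

Applied to this step, the rule turns -21.7 kcal/mol into -28.9 kcal/mol (less 7.2 kcal/mol), where ωB97M-V/def2-TZVP gives -30.1 kcal/mol, 1.2 kcal/mol away, inside the margin; the rule aside, 8.4 kcal/mol separates the value at B3LYP-D3(BJ)/def2-SVP from the value at ωB97M-V/def2-TZVP.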